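Look at what sits on the reacting atoms in this reaction: `CC(C)(c1ccco1)[C:8]#[CH:2].C[BH:9]C>>CC(C)(c1ccco1)[C:8](=[CH2:2])[B:9](C)C`. As drawn, from left to right, this step is a hydroboration of an alkyne by a free monomeric borane, boron and hydrogen adding to one side over four centres. What does the alkyne `[CH:2]#[C:8]C(C)(C)c1ccco1` carry? The two ends of its triple bond differ as drawn: the terminal carbon C2 bears one hydrogen, and the inner carbon C8 is bonded to a quaternary carbon. That quaternary carbon holds two methyl groups and a furan ring, joined through the ring carbon beside the oxygen. And the partner, `C[BH:9]C`? It is the borane in which B9 holds two methyl groups and the hydrogen H9. You have two molecules on the left and one on the right: `[CH2:2]=[C:8]([B:9](C)C)C(C)(C)c1ccco1`, an alkene with boron on it. Which end of the alkyne takes the boron? The inner one: C8-B9 is a new bond, and boron stands next to the quaternary carbon. Where does H9 go? To the terminal carbon, where C2-H9 forms, and C2 becomes a methylene end with two hydrogens. Which bond is gone? B9-H9 breaks in the same step, and the boron of the product holds C8 in place of H9. What remains is the carbon-carbon link between the reacting ends: C8-C2, triple in the alkyne, drops to a double bond.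

Energies, geometries and harmonic frequencies alike come from B3LYP-D3(BJ)/def2-SVP, gas phase; the two reaction energies told here are taken between the separate, relaxed molecules of the two sides, as the product side's energy less the reactant side's; in this class two molecules become one. The electronic reaction energy of this step, -51.7 kcal/mol, becomes -47.4 kcal/mol with zero-point energy: the correction amounts to +4.3 kcal/mol. The correction is a change in zero-point energy, the energy that every vibration keeps even at absolute zero: where two molecules join, part of their translation and rotation turns into new vibrations, which add to the product side's zero-point energy. Taking every class together, over 22,029 computed steps in which two molecules become one, none larger than 28 non-hydrogen atoms, the corrections have their median at +4.5 kcal/mol; +3.4 kcal/mol to +5.6 kcal/mol holds four in five; so a step of no known class is estimated by its electronic reaction energy plus 4.5 kcal/mol, with 1.1 kcal/mol as the margin. That count is mostly of cycloadditions, though, and a whole class of any kind can lie outside its margin. For the 104 steps counted in this class alone the correction has a median of +4.4 kcal/mol and spans +3.8 kcal/mol to +4.6 kcal/mol in four cases of five; this step's own correction lies inside that range. On a further step of the class the estimate of the reaction energy with zero-point energy is its electronic reaction energy plus 4.4 kcal/mol, give or take 0.6 kcal/mol (how far that range reaches from its median); neither margin says how accurate a reaction energy is at this level: each measures the spread of the correction. Here the rule by the count of molecules yields -47.2 kcal/mol and the calculation -47.4 kcal/mol: a gap of 0.2 kcal/mol, inside that rule's margin of 1.1 kcal/mol. By the class's median, -51.7 kcal/mol plus 4.4 kcal/mol, the estimate for this step is -47.3 kcal/mol: a gap of 0.1 kcal/mol to the computed -47.4 kcal/mol, inside the class's margin of 0.6 kcal/mol; on this step the class's rule is the closer of the two.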